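`CC(C)(C)[n:3]1[n:7][cH:2][n:6][n:8]1`

Notes to self, on what "the barrier" means for one saddle point. Start with the drawing. A tert-butyl group sits on N3, and that is the only substituent on the ring. The ring has five atoms: N3 is bonded to N7 and N8, C2 sits between N7 and N6, and N6 is bonded to N8. C2 is the one ring carbon and carries the one ring hydrogen. N3, the atom with the tert-butyl group, is also one end of a bond that has to go.

The step as drawn: `CC(C)(C)[n:3]1[n:7][cH:2][n:6][n:8]1>>CC(C)(C)[N-:3][N+:7]#[CH:2].[N:6]#[N:8]`

The step drawn here, read from left to right, is a loss of dinitrogen from a 2-substituted tetrazole to a nitrile imine.

Two bonds break, C2-N6 and N3-N8. N6 and N8 leave as a separate molecule. N3, N7 and C2 stay with the tert-butyl group as a chain, drawn with a formal minus charge on N3 and a formal plus charge on N7.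

Open questions for this one saddle point. How high is the climb? How does the number move as each kind of energy comes in? From where is it counted? And where does the step end up?

For all that comes next, unless something else is named, barriers are counted from the reactant at its lowest located minimum and given in electronic energy, in the gas phase, at ωB97M-V/def2-TZVP//B3LYP-D3(BJ)/def2-SVP. The climb to the saddle point comes out as a 52.2 kcal/mol barrier at ωB97M-V/def2-TZVP//B3LYP-D3(BJ)/def2-SVP in the gas phase, in electronic energy, above the reactant at its lowest located minimum.

Now the kinds of energy, one at a time. Zero-point energy comes next, and the step now shows a 47.9 kcal/mol barrier at ωB97M-V/def2-TZVP//B3LYP-D3(BJ)/def2-SVP in the gas phase, in electronic energy with zero-point energy, above the reactant at its lowest located minimum. The enthalpy of activation is the difference in enthalpy between the transition state and the reactant, each taken as electronic energy plus zero-point and thermal energy. For this quantity the calculation has a 48.7 kcal/mol barrier at ωB97M-V/def2-TZVP//B3LYP-D3(BJ)/def2-SVP in the gas phase, in enthalpy, above the reactant at its lowest located minimum.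

Free energy is the next kind, and here the step shows a 46.9 kcal/mol barrier at ωB97M-V/def2-TZVP//B3LYP-D3(BJ)/def2-SVP in the gas phase, in free energy (harmonic, 1 atm), above the reactant at its lowest located minimum. As a shift on the geometry level, going from electronic energy to free energy (harmonic, 1 atm) at B3LYP-D3(BJ)/def2-SVP in the gas phase lowers the barrier, counted from the reactant at its lowest located minimum, by 5.3 kcal/mol. Grimme's treatment of the low modes gives a 47.1 kcal/mol barrier at ωB97M-V/def2-TZVP//B3LYP-D3(BJ)/def2-SVP in the gas phase, in free energy (low modes after Grimme, 1 atm), above the reactant at its lowest located minimum. The standard state is the final switch. The harmonic treatment at the molar standard state gives a 46.9 kcal/mol barrier at ωB97M-V/def2-TZVP//B3LYP-D3(BJ)/def2-SVP in the gas phase, in free energy (harmonic, 1 M), above the reactant at its lowest located minimum, and Grimme's treatment gives a 47.1 kcal/mol barrier at ωB97M-V/def2-TZVP//B3LYP-D3(BJ)/def2-SVP in the gas phase, in free energy (low modes after Grimme, 1 M), above the reactant at its lowest located minimum.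

Next, the zero of the count. There is one reactant here, so no complex of two partners enters. The path does have its own minimum at the reactant end, and the saddle point stands at a 52.2 kcal/mol barrier at ωB97M-V/def2-TZVP//B3LYP-D3(BJ)/def2-SVP in the gas phase, in electronic energy, above the minimum at the reactant end of the path.

Now the far end of the step, with the chain and the departed dinitrogen. The step has a reaction energy of 23.7 kcal/mol at B3LYP-D3(BJ)/def2-SVP in the gas phase, in electronic energy, between the minima at the two ends of the path. It also has a reaction energy of 24.7 kcal/mol at ωB97M-V/def2-TZVP//B3LYP-D3(BJ)/def2-SVP in the gas phase, in electronic energy, between the minima at the two ends of the path.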